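The structures in `F/[CH:3]=[CH:8]/[CH:4]=[CH2:7].Brc1ccc(C[CH:2]=[O:1])cc1>>F[C@H:3]1[CH:8]=[CH:4][CH2:7][C@H:2](Cc2ccc(Br)cc2)[O:1]1` place fluorine on C3, at one end of the four-carbon chain, and leave C7 at the other end as a bare methylene end. The aldehyde carbon C2 carries the bromobenzyl arm and is double-bonded to O1. The step drawn here, read from left to right, is a hetero-Diels-Alder reaction of a diene with a heterodienophile. Two bonds form, C7-C2 and C3-O1. In the same step C4-C8 rises to a double bond, C7-C4 and C8-C3 drop to single bonds, and C2-O1 drops to a single bond. At the transition state the reacting atoms form a ring of six atoms, in the exo arrangement.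

From these structures the forecaster reasoned that an aldehyde carbonyl would be a weak partner for a diene. It thought that fluorine donating into the diene would soften the climb somewhat. The forecaster argued that giving up a carbonyl pi bond would pay less than giving up an alkene pi bond. It expected the fluorine and oxygen sharing C3 to add some stabilisation to the product.

For what follows, unless something else is named, an energy here is an electronic energy at ωB97M-V/def2-TZVP on geometries from B3LYP-D3(BJ)/def2-SVP in the gas phase and a barrier is counted from the separated molecules. The calculation gives a barrier that comes to 20.5 kcal/mol in electronic energy above the separated molecules at ωB97M-V/def2-TZVP//B3LYP-D3(BJ)/def2-SVP in the gas phase. On the height of this saddle point, the blind forecast of 26.0 kcal/mol for the barrier in electronic energy above the separated molecules at ωB97M-V/def2-TZVP//B3LYP-D3(BJ)/def2-SVP in the gas phase came out 5.5 kcal/mol too high.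

The same saddle point carries a different number in each kind of energy. Including zero-point energy leaves a barrier that comes to 23.0 kcal/mol in electronic energy with zero-point energy above the separated molecules at ωB97M-V/def2-TZVP//B3LYP-D3(BJ)/def2-SVP in the gas phase. The enthalpy of activation is the difference in enthalpy between the saddle point and the starting point, which adds thermal energy and a pressure-volume term to the electronic and zero-point energies. This quantity stands at a barrier that comes to 21.8 kcal/mol in enthalpy above the separated molecules at ωB97M-V/def2-TZVP//B3LYP-D3(BJ)/def2-SVP in the gas phase. Harmonic free energy yields a barrier that comes to 36.8 kcal/mol in free energy (harmonic, 1 atm) above the separated molecules at ωB97M-V/def2-TZVP//B3LYP-D3(BJ)/def2-SVP in the gas phase. Treating the low modes after Grimme yields a barrier that comes to 37.6 kcal/mol in free energy (low modes after Grimme, 1 atm) above the separated molecules at ωB97M-V/def2-TZVP//B3LYP-D3(BJ)/def2-SVP in the gas phase. A change of standard state then brings a barrier that comes to 34.9 kcal/mol in free energy (harmonic, 1 M) above the separated molecules at ωB97M-V/def2-TZVP//B3LYP-D3(BJ)/def2-SVP in the gas phase. With the low modes after Grimme, that standard state carries a barrier that comes to 35.7 kcal/mol in free energy (low modes after Grimme, 1 M) above the separated molecules at ωB97M-V/def2-TZVP//B3LYP-D3(BJ)/def2-SVP in the gas phase.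

The zero of the count is a choice as well. The two partners also form a complex, a minimum at the reactant end of the path. From this minimum the climb is a barrier that comes to 24.4 kcal/mol in electronic energy above the complex of the two partners at ωB97M-V/def2-TZVP//B3LYP-D3(BJ)/def2-SVP in the gas phase. Harmonic free energy on the same zero shows a barrier that comes to 29.8 kcal/mol in free energy (harmonic, 1 M) above the complex of the two partners at ωB97M-V/def2-TZVP//B3LYP-D3(BJ)/def2-SVP in the gas phase.

The path ends in the ring. The step reaches a reaction energy that comes to -34.2 kcal/mol in electronic energy between the minima at the two ends of the path at ωB97M-V/def2-TZVP//B3LYP-D3(BJ)/def2-SVP in the gas phase. The same ends also show a reaction energy that comes to -30.7 kcal/mol in electronic energy between the minima at the two ends of the path at B3LYP-D3(BJ)/def2-SVP in the gas phase. The two sides have a reaction energy that comes to -38.1 kcal/mol in electronic energy between the separate, relaxed molecules of the two sides at ωB97M-V/def2-TZVP//B3LYP-D3(BJ)/def2-SVP in the gas phase. The blind forecast of -19.0 kcal/mol for the reaction energy in electronic energy between the separate, relaxed molecules of the two sides at ωB97M-V/def2-TZVP//B3LYP-D3(BJ)/def2-SVP in the gas phase came out 19.1 kcal/mol too high.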